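The drawing `c1c[s:1][c:2]([c:9]1[CH3:6])-[c:8]1[cH:3]nc[n:5]1C[CH2:4]Nc1ccnc2c1ccc(c2)Cl`, case A, opens at a chlorine on the benzene half of a quinoline. The pyridine half of that quinoline carries an amino nitrogen, and from this nitrogen a chain of two methylene carbons runs to N5 of an imidazole ring. That five-membered ring passes from N5 through a carbon with its hydrogen, a second nitrogen, C3 and C8, and the bond C2-C8 leads from it to a thiophene ring. The drawing `C[c:16]1[c:13](-[c:14]2[cH:12]c(c(c[c:15]2[CH2:10]C)OC)OC)[n:11]n2c(C)cc(C(CC)CC)c2c1`, case B, opens at a carbon bearing two ethyl groups. That carbon sits on the five-membered ring of a fused pair of rings, which share one nitrogen, and a methyl group stands on the same ring. The six-membered ring of the pair runs from the shared nitrogen through N11 to C13, and the bond C14-C13 leads from there to a benzene ring with two methoxy groups on its far edge. The step, each time, is a turn around the bond that joins two aromatic rings, through the flat form. The axis of case A joins two five-membered rings, each with heteroatoms, while that of case B joins a six-membered ring holding two nitrogens to a benzene ring. Both geometries and energies are those of a neural network potential named OrbMol v2. Next to the axis of case A, S1 is bare, C9 bears a methyl group, C3 bears a hydrogen and N5 bears a methylene carbon. Next to the axis of case B, C12 bears a hydrogen, C15 bears a methylene carbon, N11 is bare and C16 bears a methyl group. Read together, each axis has one carbon group on each ring, along with one hydrogen and one bare ring atom, which is sulfur in case A and nitrogen in case B. These molecules differ in more than the groups beside the axis. Case A carries a long chain ending in a chloroquinoline on N5, and case B carries methoxy groups and a fused second ring. Through the plane, the four neighbouring positions meet in pairs, one from each ring. At the top of the barrier C9 of case A faces C3 and S1 faces N5. The angle between the two ring planes of case A moves from about 35° through 19° at the top of the barrier to about 60°; at the top of the barrier the torsion angle C9-C2-C8-N5 of case A comes to 160°. Barriers start from the starting minimum, as gas-phase electronic energy. The turn requires a climb of 5.3 kcal/mol to the saddle point for case A. Each barrier comes from one starting conformer only. At the top of the barrier, where C9 of case A meets C3, H6···H3 is down to 2.24 Å, and where S1 of case A passes N5, the nearest approach is S1···H4 at 2.61 Å. The angle S1-C2-C8 of case A is 122° in the starting form, 123° at the top of the barrier and 120° in the final form, while C2-C8 of case A stays at 1.46 Å throughout. The end of case A lies at 0.4 kcal/mol against the start, which counts as level. The potential stands in for ωB97M-V with def2-TZVPD. Going through the plane brings C15 of case B past N11 and C12 past C16. As in case A, one carbon group meets the hydrogen and the other carbon group meets the bare atom. The angle between the two ring planes of case B is about 75° in the starting form, 0° at the top of the barrier and about 70° in the final form. Where C15 of case B passes N11, the nearest approach is H10···N11 at 2.27 Å. One saddle point was computed per molecule, and more may exist. The same computation gives an 11.4 kcal/mol barrier for case B. End minus start of case B comes to 0.1 kcal/mol, and the two count as level. The barrier of case B is 6.1 kcal/mol higher than that of case A.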